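`C=CC[N+:3](=[CH2:1])[O-:4].N#CC[CH:6]=[CH2:2]`

Two bonds have to be made here: C1-C6 forms and O4-C2 forms. Nothing is drawn as breaking outright. The price is paid in bond order instead. C1-N3, drawn double in the starting material, drops to a single bond, and C6-C2, the double bond of the alkene partner, drops to a single bond as well.

The first partner is `C=CC[N+:3](=[CH2:1])[O-:4]`. Its reacting unit is the chain C1, N3, O4, with a formal positive charge on N3 and a formal negative charge on O4, and an allyl group hangs on N3. The second partner is `N#CC[CH:6]=[CH2:2]`, a terminal alkene. C2 is its free methylene end, and C6 carries the methylene group that leads to the cyano group. The product is `C=CC[N:3]1[CH2:1][C@H:6](CC#N)[CH2:2][O:4]1`, a saturated ring of five atoms in which O4 is joined to C2 and C1 to C6, so the cyanomethyl arm ends up on the ring carbon next to C1. The allyl group on N3 has a double bond of its own, which is untouched in the product.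

At the transition state the reacting atoms form a ring of five atoms, and the arrangement is endo.

That leaves the things a drawing cannot tell. How high is the climb? Where on the way does the top lie? How far apart do the atoms of the two new bonds stand at a given point, and what does the energy look like there?

Two conventions are needed to read what comes. On the bonds, by bond order is meant the Wiberg bond order in the IAO basis, by charge the IAO charge. On the energies, barriers are counted from the complex of the two partners; unless something else is named they are given in electronic energy, in the gas phase, at B3LYP-D3(BJ)/def2-SVP.

Now walk the path from the reactant end. The things to watch are the two gaps, from C1 to C6 and from O4 to C2, and the energy that goes with them. In the calculation, at 24% of the stretch of the path in which the bonds change the electronic energy at B3LYP-D3(BJ)/def2-SVP in the gas phase is 9.1 kcal/mol above the complex of the two partners, with C1-C6 at 2.49 Å (bond order 0.14), O4-C2 at 2.31 Å (0.15).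

Next comes the top. As for its place, the transition state comes at 50% of the stretch of the path in which the bonds change. On the extent of bond change there, judged by how far the bond changes have come, the transition state is early. The computed path reaches its top with a barrier of 14.1 kcal/mol in electronic energy above the complex of the two partners at B3LYP-D3(BJ)/def2-SVP in the gas phase. Single-point energies on the same geometries give a barrier of 17.2 kcal/mol in electronic energy above the complex of the two partners at ωB97M-V/def2-TZVP//B3LYP-D3(BJ)/def2-SVP in the gas phase.

Is there a resting place anywhere on the way, an intermediate with one bond made and the other open? On this, the path has a single stage.

And do the two new bonds change at the same point of the way? For the carbon-carbon bond, C1-C6 reaches half of its change at 56% of the stretch of the path in which the bonds change. For the carbon-oxygen bond, O4-C2 reaches half of its change at 58% of that stretch.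

What remains is the product end. Look again at the same two distances, now inside a ring that is close to its final form, and at where the energy stands against the starting complex. Here at 96% of the stretch of the path in which the bonds change the electronic energy at B3LYP-D3(BJ)/def2-SVP in the gas phase is 14.0 kcal/mol below the complex of the two partners, with C1-C6 at 1.64 Å (bond order 0.92), O4-C2 at 1.60 Å (0.87).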